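In the dipole `C=C[C:4]#[N+:2][O-:7]` a vinyl group sits on C4, which is joined to N2, and N2 carries the terminal oxygen O7 with its formal negative charge. In the alkene partner `O=C/[CH:5]=[CH:6]/c1ccco1` the aldehyde group stands on C5 and the furan ring on C6. The product `C=C[C:4]1=[N:2][O:7][C@H:6](c2ccco2)[C@H:5]1C=O` shows what must happen. The bonds C4-C5 and O7-C6 form, so a ring closes out of C4, N2, O7, C6 and C5. At the saddle point the reacting atoms form a ring of five atoms, with the aldehyde's carbonyl group s-trans to the reacting C5-C6 double bond.

The forecaster reasoned that the vinyl group and the aldehyde group narrow the frontier gap of the partners and should ease the climb. It reasoned that the furan ring and the vinyl group would give up some conjugation on the way. The forecaster thought that the cost would lie mainly in the pi bonding lost in the alkene and in the bending of the linear dipole. For the reaction energy it expected a strong release, since two pi bonds would be traded for two sigma bonds, and it expected the lost conjugation to take something back.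

How high is the climb? A convention comes before any number: what follows is electronic energy at ωB97M-V/def2-TZVP on geometries from B3LYP-D3(BJ)/def2-SVP in the gas phase wherever nothing else is named, with each barrier counted from the separated molecules. For this saddle point the calculation finds a barrier of 11.4 kcal/mol in electronic energy above the separated molecules at ωB97M-V/def2-TZVP//B3LYP-D3(BJ)/def2-SVP in the gas phase. On that number, the blind forecast of 12.5 kcal/mol for the barrier in electronic energy above the separated molecules at ωB97M-V/def2-TZVP//B3LYP-D3(BJ)/def2-SVP in the gas phase lies 1.1 kcal/mol over the calculated value and counts as a hit. The product side lies at a reaction energy in electronic energy between the separate, relaxed molecules of the two sides at ωB97M-V/def2-TZVP//B3LYP-D3(BJ)/def2-SVP in the gas phase that comes to -40.8 kcal/mol. The blind forecast of -37.0 kcal/mol for the reaction energy in electronic energy between the separate, relaxed molecules of the two sides at ωB97M-V/def2-TZVP//B3LYP-D3(BJ)/def2-SVP in the gas phase lies 3.8 kcal/mol over the calculated value.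

From where else can the count begin? For the same saddle point the computed value is then a barrier of 17.2 kcal/mol in electronic energy above the complex of the two partners at ωB97M-V/def2-TZVP//B3LYP-D3(BJ)/def2-SVP in the gas phase. With the geometries' own method, counted from the complex of the two partners the barrier in electronic energy at B3LYP-D3(BJ)/def2-SVP in the gas phase is 8.5 kcal/mol higher than counted from the separated molecules. One caution: in a basis of this size each partner borrows the other's basis functions once the two are close, which lowers the complex and the transition state by a few kcal/mol against the separated molecules (basis-set superposition).

Next the level of theory is varied while the structures stay as they are: on the geometries optimised at B3LYP-D3(BJ)/def2-SVP, the saddle point's and those of the minima on both sides, the barrier in electronic energy above the separated molecules in the gas phase comes to 6.8 kcal/mol at B3LYP-D3(BJ)/def2-SVP, 10.2 kcal/mol at B3LYP-D3(BJ)/def2-TZVP, 14.9 kcal/mol at M06-2X/def2-TZVP, 6.9 kcal/mol at PBE0-D3(BJ)/def2-SVP and 11.4 kcal/mol at ωB97M-V/def2-TZVP. Against the geometries' own method, in electronic energy in the gas phase, the change from B3LYP-D3(BJ)/def2-SVP to B3LYP-D3(BJ)/def2-TZVP//B3LYP-D3(BJ)/def2-SVP raises the barrier, counted from the separated molecules, by 3.4 kcal/mol. With another functional, in electronic energy in the gas phase, the change from B3LYP-D3(BJ)/def2-SVP to M06-2X/def2-TZVP//B3LYP-D3(BJ)/def2-SVP raises the barrier, counted from the separated molecules, by 8.1 kcal/mol. Within the small basis, in electronic energy in the gas phase, the change from B3LYP-D3(BJ)/def2-SVP to PBE0-D3(BJ)/def2-SVP//B3LYP-D3(BJ)/def2-SVP moves the barrier, counted from the separated molecules, by 0.1 kcal/mol, which counts as about the same.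

The medium is the remaining setting. For toluene, going from the gas phase to a conductor-like polarizable continuum model of toluene at B3LYP-D3(BJ)/def2-SVP, in electronic energy, raises the barrier, counted from the separated molecules, by 1.5 kcal/mol, and going from the gas phase to the SMD (solvation model based on density) continuum model of toluene at B3LYP-D3(BJ)/def2-SVP, in electronic energy, raises the barrier, counted from the separated molecules, by 2.5 kcal/mol. For acetonitrile, going from the gas phase to a conductor-like polarizable continuum model of acetonitrile at B3LYP-D3(BJ)/def2-SVP, in electronic energy, raises the barrier, counted from the separated molecules, by 2.9 kcal/mol, and going from the gas phase to the SMD (solvation model based on density) continuum model of acetonitrile at B3LYP-D3(BJ)/def2-SVP, in electronic energy, raises the barrier, counted from the separated molecules, by 3.0 kcal/mol.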